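Let us begin with what the forecaster had on the board: the structures, the bonds that change, the level, the medium and what was asked. It had no number from the calculation. Here is the drawing: `CC(C)/[CH:8]=[CH:6]/[CH2:5][Se@:7](C)=[O:1]>>CC(C)[C@H:8]([CH:6]=[CH2:5])[O:1][Se:7]C`. The step drawn here, read from left to right, is a [2,3]-sigmatropic rearrangement of an allylic sulfoxide or selenoxide (the Mislow-Evans type).

We stay with the drawing a moment and read the left side first. O1 is bonded to Se7, which also carries a methyl group and C5. C5 is joined to C6, and C6 is double-bonded to C8, which bears the isopropyl group. On the right side, O1 is bonded to both C8 and Se7, and the double bond lies between C6 and C5. So C8-O1 forms and C5-Se7 breaks. C6-C5 rises to a double bond, C8-C6 drops to a single bond, and Se7-O1 drops to a single bond. At the transition state the reacting atoms form a ring of five atoms: O1, Se7, C5, C6 and C8.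

Now we follow the forecaster's thinking. The forecaster reasoned that the selenium-oxygen bond was highly polarised, with a strongly nucleophilic oxygen and a weak carbon-selenium bond. It reasoned that O1 would attack C8 readily while C5-Se7 would loosen. The forecaster expected a clearly exothermic step, since a carbon-oxygen single bond and a selenium-oxygen single bond would replace the weak carbon-selenium bond and the selenoxide unit. The forecaster thought that the isopropyl group on C8 would raise the cost slightly and that the methyl group on selenium would interfere little. The forecaster reasoned from these points to a figure for the barrier. Since the step should be exothermic and the carbon-selenium bond should be long and weak, the transition state should come early. The forecaster expected C5-Se7 to be moderately stretched there and C8-O1 to be still long. It guessed a length for each of these two bonds.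

Now we turn to the calculation. The saddle point carries a single imaginary frequency of 225i cm-1. We look at what moves in that mode. C8-O1 makes up 63% of the stretching of the two forming and breaking bonds in the imaginary mode, and C5-Se7 makes up 37% of the stretching of the two forming and breaking bonds in the imaginary mode. Along the path the bonds change in one stage.

We take the carbon-oxygen bond next. The new bond comes to C8-O1 at 1.44 Å at the product end of the path, and the optimised saddle point has C8-O1 at 2.15 Å at the transition state. The forecast of 2.05 Å for C8-O1 was 0.10 Å too short, which counts as a hit.

The carbon-selenium bond is our next stop. It starts from C5-Se7 at 2.05 Å at the reactant end of the path and the saddle point has C5-Se7 at 2.49 Å at the transition state. The forecast of 2.40 Å for C5-Se7 was 0.09 Å too short, which counts as a hit.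

How high is that saddle point? For the energies on the board, the level is ωB97M-V/def2-TZVP//B3LYP-D3(BJ)/def2-SVP in the gas phase and the energies are given in electronic energy, unless something else is named; a barrier is counted from the minimum at the reactant end of the path. The climb comes out as a 15.1 kcal/mol barrier in electronic energy above the minimum at the reactant end of the path at ωB97M-V/def2-TZVP//B3LYP-D3(BJ)/def2-SVP in the gas phase. The blind forecast of 13.0 kcal/mol for the barrier in electronic energy above the minimum at the reactant end of the path at ωB97M-V/def2-TZVP//B3LYP-D3(BJ)/def2-SVP in the gas phase was 2.1 kcal/mol too low. For the step as a whole, the calculation gives a reaction energy of -15.8 kcal/mol in electronic energy between the minima at the two ends of the path at ωB97M-V/def2-TZVP//B3LYP-D3(BJ)/def2-SVP in the gas phase.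

We still want the electronic picture of the ring. The charges are IAO charges and the bond orders are of Wiberg's kind, in the IAO basis, at B3LYP-D3(BJ)/def2-SVP. We go round the atoms one at a time. Selenium starts with a charge of 1.06 e on Se7 at the reactant end of the path and arrives at a charge of 0.75 e on Se7 at the transition state. The oxygen has a charge of -0.86 e on O1 at the reactant end of the path and then a charge of -0.74 e on O1 at the transition state. The carbon that gives up selenium has a charge of -0.39 e on C5 at the reactant end of the path and then a charge of -0.29 e on C5 at the transition state. The carbon that takes up oxygen has a charge of -0.10 e on C8 at the reactant end of the path and then a charge of -0.01 e on C8 at the transition state.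

Then we go round the bonds. Around the ring we read C8-O1 with a bond order of 0.31, C5-Se7 with a bond order of 0.42 and C6-C5 with a bond order of 1.43. Next to them stand C8-C6 with a bond order of 1.48 and Se7-O1 with a bond order of 1.16.

How far have the bonds that form and break come? C8-O1 has covered 30% of the way to its product bond order, and C5-Se7 has covered 46% of the way to its product bond order. The pair shows a synchronicity of 0.78 at the transition state. The two forming and breaking bonds have made 38% of their change in bond order on average at the transition state. On where the saddle point stands along the path, the blind forecast that the transition state would be early holds: this is an early transition state.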